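`CC(=O)N(C)[C:3]1=[CH:1][C@H:4](C)[O:5][C:8](=O)[CH2:6]1`

The reactant is a six-membered lactone. C3 carries an amide nitrogen, which also bears a methyl group and an acetyl group, and C4 carries a methyl group. C4 is bonded to the ring oxygen O5, O5 to the carbonyl carbon C8, and the methylene C6 links C8 to C3. The step as drawn is `CC(=O)N(C)[C:3]1=[CH:1][C@H:4](C)[O:5][C:8](=O)[CH2:6]1>>CC(=O)N(C)[C:3](/[CH:1]=[CH:4]\C)=[CH2:6].O=[C:8]=[O:5]`. As drawn, from left to right, this step is a retro-hetero-Diels-Alder loss of carbon dioxide from a 3,6-dihydro-2-pyranone to a diene. C6-C8 and C4-O5 break, C6-C3, C1-C4 and O5-C8 each rise to a double bond, and C3-C1 drops to a single bond.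

From these structures the forecaster reasoned that stretching C4-O5 would build positive charge at C4. It reasoned that C1 and C3 would relay this charge onto the nitrogen. The forecaster expected a zwitterionic transition structure that should lower the barrier relative to an unsubstituted lactone. The forecaster judged the loss of two sigma bonds a demanding reorganisation all the same. For the reaction energy, the forecaster argued that the second carbon-oxygen double bond of carbon dioxide would be very strong. The forecaster expected that bond and the conjugated diene to place the products below the reactant in electronic energy.

The question of the barrier now goes to the calculation. Unless something else is named, an energy here is an electronic energy at ωB97M-V/def2-TZVP on geometries from B3LYP-D3(BJ)/def2-SVP in the gas phase, and a barrier is counted from the reactant at its lowest located minimum. The calculation gives a 42.9 kcal/mol barrier in electronic energy above the reactant at its lowest located minimum at ωB97M-V/def2-TZVP//B3LYP-D3(BJ)/def2-SVP in the gas phase. The blind forecast of 37.0 kcal/mol for the barrier in electronic energy above the reactant at its lowest located minimum at ωB97M-V/def2-TZVP//B3LYP-D3(BJ)/def2-SVP in the gas phase lies 5.9 kcal/mol under the calculated value.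

That figure is one of several for the same saddle point. Adding zero-point energy leaves a 40.9 kcal/mol barrier in electronic energy with zero-point energy above the reactant at its lowest located minimum at ωB97M-V/def2-TZVP//B3LYP-D3(BJ)/def2-SVP in the gas phase. Passing to enthalpy gives a 41.0 kcal/mol barrier in enthalpy above the reactant at its lowest located minimum at ωB97M-V/def2-TZVP//B3LYP-D3(BJ)/def2-SVP in the gas phase. Free energy then brings a 41.1 kcal/mol barrier in free energy (harmonic, 1 atm) above the reactant at its lowest located minimum at ωB97M-V/def2-TZVP//B3LYP-D3(BJ)/def2-SVP in the gas phase. The treatment of low modes after Grimme places the entropy of each vibration between that of a harmonic oscillator and that of a free rotor, closer to the rotor the softer the vibration, while zero-point energy and enthalpy stay harmonic. This treatment yields a 41.0 kcal/mol barrier in free energy (low modes after Grimme, 1 atm) above the reactant at its lowest located minimum at ωB97M-V/def2-TZVP//B3LYP-D3(BJ)/def2-SVP in the gas phase.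

The geometries can stay while the level changes: on the geometries optimised at B3LYP-D3(BJ)/def2-SVP, the saddle point's and those of the minima on both sides, the barrier in electronic energy above the reactant at its lowest located minimum in the gas phase comes to 36.3 kcal/mol at B3LYP-D3(BJ)/def2-SVP, 39.3 kcal/mol at PBE0-D3(BJ)/def2-TZVP, 43.9 kcal/mol at ωB97X-D/def2-SVP and 42.9 kcal/mol at ωB97M-V/def2-TZVP.

Solvent enters last. Going from the gas phase to a conductor-like polarizable continuum model of acetonitrile at B3LYP-D3(BJ)/def2-SVP, in electronic energy, lowers the barrier, counted from the reactant at its lowest located minimum, by 3.8 kcal/mol.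

What remains is where the step leads. The path shows a reaction energy in electronic energy between the minima at the two ends of the path at ωB97M-V/def2-TZVP//B3LYP-D3(BJ)/def2-SVP in the gas phase that comes to 1.3 kcal/mol. The products give a reaction energy in electronic energy between the separate, relaxed molecules of the two sides at ωB97M-V/def2-TZVP//B3LYP-D3(BJ)/def2-SVP in the gas phase that comes to 4.9 kcal/mol. The blind forecast of -4.0 kcal/mol for the reaction energy in electronic energy between the separate, relaxed molecules of the two sides at ωB97M-V/def2-TZVP//B3LYP-D3(BJ)/def2-SVP in the gas phase lies 8.9 kcal/mol under the calculated value.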